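`COC[C-:3]([N+:4]#[C:2]C)[C:8](C)=[O:9]`

Bonds to make and break, by label: start from C2-O9 in `COC[C-:3]([N+:4]#[C:2]C)[C:8](C)=[O:9]>>COC[c:3]1[n:4][c:2](C)[o:9][c:8]1C`. As drawn, from left to right, this step is a ring closure of a C-acyl nitrile ylide to an oxazole. The reactant `C[C:2]#[N+:4][C-:3](COC)[C:8](C)=[O:9]` is an open chain: C3 carries the formal negative charge and N4 the formal positive charge. N4 is triple-bonded to C2, and C2 bears a methyl group. C3 also bears a methoxymethyl group and the acyl carbon C8, and C8 bears a methyl group and its double bond to O9. The new bond C2-O9 joins the two ends of the five-atom run C2, N4, C3, C8, O9. No bond breaks outright. C8-O9 drops to a single bond, C3-C8 rises to a double bond, and C2-N4 goes from triple to double as drawn. What is new in the product `COC[c:3]1[n:4][c:2](C)[o:9][c:8]1C` is the five-membered ring closed through O9, with the formal charges on C3 and N4 gone. Electronic energies in the gas phase, barriers from the reactant at its lowest located minimum; both levels on geometries from B3LYP-D3(BJ)/def2-SVP. This step's barrier is 2.2 kcal/mol at B3LYP-D3(BJ)/def2-SVP and 3.0 kcal/mol at B3LYP-D3(BJ)/def2-TZVP: it moves by +0.8 kcal/mol. In its class 53 steps are computed alike, median move +0.3 kcal/mol; eight of ten of those steps lie between -0.2 kcal/mol and +0.7 kcal/mol: this step lies over the upper end of that span. At +0.3 kcal/mol the class's median move adds little, so the allowance matters most; take what B3LYP-D3(BJ)/def2-SVP gives for the barrier of a next step computed alike, add the class's median, and the result estimates the B3LYP-D3(BJ)/def2-TZVP barrier within an allowance of 0.5 kcal/mol: among the steps counted the allowance covered eight of ten or more. This step's own barriers, 2.2 kcal/mol at B3LYP-D3(BJ)/def2-SVP and 3.0 kcal/mol at B3LYP-D3(BJ)/def2-TZVP, differ by 0.8 kcal/mol; the class's median added gives a sum of 2.5 kcal/mol, 0.5 kcal/mol away: within the allowance; the allowance is the longer of the span's two sides from the median, so a step beyond the end nearer the median can still lie within the allowance. This step is itself among the 53 steps counted.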